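`O=[S:9]1(=O)[CH2:8][CH:4]=[CH:3][C@H:5]1c1ccc(Br)cc1>>O=[S:9]=O.Brc1ccc(/[CH:5]=[CH:3]/[CH:4]=[CH2:8])cc1`

`O=[S:9]1(=O)[CH2:8][CH:4]=[CH:3][C@H:5]1c1c(F)c(F)c(F)c(F)c1F>>O=[S:9]=O.Fc1c(F)c(F)c(/[CH:5]=[CH:3]/[CH:4]=[CH2:8])c(F)c1F`

Taken from left to right as drawn, the one reaction is a cheletropic loss of sulfur dioxide from a 3-sulfolene to a diene and so is the other.

In both the 4-bromophenyl member and the pentafluorophenyl member, one molecule stands on the left-hand side and two on the right-hand side. The molecule on the left-hand side of each is a five-membered ring of one sulfur atom and four carbon atoms, with two oxygen atoms on the sulfur. In that ring S9 is bonded to the methylene carbon C8 and to C5, the ring carbon that bears the aryl group, and C4 and C3 are joined by a double bond. On the right-hand side of each stand sulfur dioxide, which holds S9 and its two oxygen atoms, and an open-chain diene with C8, C4, C3 and C5 in a row. The bonds C8-S9 and C5-S9 are gone, so the ring is open. C8-C4 rises to a double bond, C3-C5 rises to a double bond, and C4-C3 drops to a single bond. The one group that is changed is the group on C5: a 4-bromophenyl group in the 4-bromophenyl member, a pentafluorophenyl group in the pentafluorophenyl member. On the left-hand side it sits directly on C5, an atom whose bonds to S9 and C3 change; on the right-hand side it sits on that same atom, the end carbon of the diene.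

Lower means further towards the negative; at 1.0 kcal/mol or less apart, two reaction energies are too close to call; a reaction energy is, for both members, the difference between the separate, relaxed molecules of the two sides, left-hand side subtracted from right-hand side; what is compared throughout is the reaction energy at B3LYP-D3(BJ)/def2-SVP in the gas phase; reactants and products keep the structures optimised at B3LYP-D3(BJ)/def2-SVP, where their harmonic frequencies are computed as well; each free energy is that of ideal gases at 1 atm and 298.15 K; one molecule ends as two in both reactions: translation and rotation are gained at the cost of vibration, a gain of entropy that the free energy counts and the electronic energy does not.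

The reaction energies in electronic energy are 3.4 kcal/mol (the 4-bromophenyl member) and 2.7 kcal/mol (the pentafluorophenyl member): a difference of 0.7 kcal/mol, too close to call.

In free energy the reaction energy of the 4-bromophenyl member is -13.0 kcal/mol and that of the pentafluorophenyl member -14.4 kcal/mol: a difference of 1.4 kcal/mol, and the pentafluorophenyl member lies lower.

Subtracting the 4-bromophenyl member's reaction energy from the pentafluorophenyl member's gives the energy of a formal exchange: the pentafluorophenyl member's reaction forwards, the 4-bromophenyl member's backwards.

Between electronic energy and free energy the shifts in reaction energy are -16.4 kcal/mol for the 4-bromophenyl member, -17.1 kcal/mol for the pentafluorophenyl member; with its sign, the difference is -0.7 kcal/mol before and -1.4 kcal/mol after the change, 0.7 kcal/mol apart.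

For 365 pairs from 285 reactions of the class, the median shift of a reaction energy is 16.4 kcal/mol in size, the median change of a difference 0.4 kcal/mol; eight in ten differences change by 0.8 kcal/mol or less; of 269 pairs with a lower member in electronic energy, that member is still the lower in free energy in 248, the other one in none, and the call is too close in 21; this pair was itself counted.

In the case of one more pair from this class, take the difference as it stands in electronic energy and use that value in free energy: eight pairs out of ten stay within 0.8 kcal/mol; the lower member stays the lower in 248 of 269 pairs that can be ranked; for a single reaction energy the median shift is 16.4 kcal/mol, two times the difference's 0.4 kcal/mol or more; what is measured is the change of the kind of energy, not the error of the harmonic treatment.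

This pair: a change of 0.7 kcal/mol in the difference, within the 0.8 kcal/mol that covers eight pairs in ten; and a ranking is possible in free energy (the pentafluorophenyl member lower) but not in electronic energy.

How often such an estimate holds was counted on some computed cases of the class; for further cases it may hold less often.

For steps of this kind the more reliable ωB97M-V/def2-TZVP puts the electronic reaction energy about 9 kcal/mol higher than B3LYP-D3(BJ)/def2-SVP does.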